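`FC(F)(F)C(F)(F)[CH:8]=[CH2:6].Fc1cc(F)cc([C:2](=[O:1])[O:4][OH:7])c1>>FC(F)(F)C(F)(F)[C@@H:8]1[CH2:6][O:7]1.Fc1cc(F)cc([C:2]([OH:1])=[O:4])c1`

`NC(=O)[CH:8]=[CH2:6].Fc1cc(F)cc([C:2](=[O:1])[O:4][OH:7])c1>>NC(=O)[C@H:8]1[CH2:6][O:7]1.Fc1cc(F)cc([C:2]([OH:1])=[O:4])c1`

Each of the two reactions drawn here, read from left to right, is an epoxidation of an alkene by a peracid (the Prilezhaev reaction).

Same in both reactions: the oxidant and the bond changes. The oxidant is the peracid, an aryl ring with two fluorines, both meta to the ring carbon that bears C2. C2 carries the carbonyl oxygen O1 and also O4; O4 is bonded to O7, and O7 to H7. The alkene partner has a terminal methylene carbon, C6, doubly bonded to C8, and C8 holds one hydrogen and the substituent.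

O7 is the atom handed over: C6-O7 and C8-O7 form, and O7-O4 breaks. H7 moves across the peracid: O7-H7 breaks and H7-O1 forms. C6-C8 drops to a single bond. Inside the peracid, C2-O1 drops to a single bond and O4-C2 rises to a double bond.

The one group that is changed sits on C8. In the pentafluoroethyl member it is the pentafluoroethyl group: a carbon with two fluorines, bonded to C8 and joined to a trifluoromethyl group. In the carbamoyl member it is the carbamoyl group: a carbon bonded to C8 that carries a carbonyl oxygen and an amino group, which makes this alkene acrylamide. C8 gains a bond to O7, which puts the changed group directly on a reacting atom.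

Each member gives an epoxide and the same carboxylic acid. The epoxide is a three-membered ring of two carbons and one oxygen, with the changed group on one ring carbon. C6 is its methylene carbon, C8 its substituted carbon and O7 its oxygen. The peracid ends as the difluorobenzoic acid, with the former H7 on O1 and with O4 as its carbonyl oxygen.

No lower barrier is named where the two lie within 1.0 kcal/mol; the barriers are told in electronic energy, in the gas phase; the zero of both barriers is the separated molecules; the geometries come from B3LYP-D3(BJ)/def2-SVP for both levels.

The pentafluoroethyl member comes to a barrier of 16.1 kcal/mol at B3LYP-D3(BJ)/def2-SVP, the carbamoyl member to one of 12.4 kcal/mol: the two lie 3.7 kcal/mol apart, and the carbamoyl member has the lower barrier.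

At B3LYP-D3(BJ)/def2-TZVP, the pentafluoroethyl member has a barrier of 19.7 kcal/mol and the carbamoyl member one of 14.0 kcal/mol; between the two lies a gap of 5.7 kcal/mol, the carbamoyl member being the lower.

The barriers move by +3.6 kcal/mol for the pentafluoroethyl member and by +1.6 kcal/mol for the carbamoyl member between B3LYP-D3(BJ)/def2-SVP and B3LYP-D3(BJ)/def2-TZVP; with its sign, as the carbamoyl member's barrier less the pentafluoroethyl member's, the gap reads -3.7 kcal/mol and then -5.7 kcal/mol: a move of 2.0 kcal/mol.

Among 551 counted pairs that 404 reactions of the class form, a gap moves by 0.5 kcal/mol in the median where a barrier moves by 1.8 kcal/mol (sizes alone), and by 1.0 kcal/mol or less in eight pairs of ten; where the gap is called at B3LYP-D3(BJ)/def2-SVP, in 390 pairs, the order holds at B3LYP-D3(BJ)/def2-TZVP in 355, turns in none and is too close to call in 35; the count holds this pair too.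

As for a further pair of this class, the estimate of the gap at B3LYP-D3(BJ)/def2-TZVP is the gap at B3LYP-D3(BJ)/def2-SVP, to within 1.0 kcal/mol in eight cases of ten; against a gap's 0.5 kcal/mol, a barrier's own median move is 1.8 kcal/mol: twice as much or more; none of these numbers says how accurate either level is.

The gap of this pair moves by 2.0 kcal/mol, which lies beyond the 1.0 kcal/mol of eight in ten; and the order stands: the lower barrier is the carbamoyl member's at B3LYP-D3(BJ)/def2-SVP and at B3LYP-D3(BJ)/def2-TZVP.

How often such an estimate holds was counted on some computed cases of the class; for further cases it may hold less often.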